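Put the two molecules on the board and read them before you do anything else. The first is `C[CH:7]=[N+:2]=[N-:6]`. C7 carries a methyl group and one hydrogen, and it is doubly bonded to N2, which in turn is doubly bonded to the terminal N6. N2 bears the formal positive charge and N6 the formal negative charge. The second is `CC(C)[C:8]#[CH:3]`. Its triple bond joins C8 and C3. C8 carries an isopropyl group, and C3 carries only a hydrogen. So each molecule has two ends that can react, and the two ends of the second molecule differ: one holds a branched group, the other nothing but hydrogen.

How many ways can they meet? Two ways. You can draw `C[CH:7]=[N+:2]=[N-:6].CC(C)[C:8]#[CH:3]>>CC(C)[C:8]1=[CH:3][C@H:7](C)[N:2]=[N:6]1`, where C7-C3 forms and N6-C8 forms: this is the path that puts the substituted carbon at nitrogen. Or you can draw `C[CH:7]=[N+:2]=[N-:6].CC(C)[C:8]#[CH:3]>>CC(C)[C:8]1=[CH:3][N:6]=[N:2][C@H:7]1C`, where C7-C8 forms and N6-C3 forms: this is the path that puts the substituted carbon at carbon. Each product is a ring of five atoms with a nitrogen-nitrogen double bond. In both products, C7-N2 drops to a single bond and C3-C8 drops to a double bond. Where C7 bonds to C3, the two carbons that carry groups end up apart in the ring, with C3 between them. Where C7 bonds to C8, those two carbons are neighbours.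

What would you say from the structures alone? Here is what a forecaster reasoned with no number in hand. The forecaster reasoned that C7 would be the nucleophilic end of the first molecule and that N6 would be the electrophilic end. The forecaster thought that C3 would have the larger coefficient in the empty orbital of the second molecule. It reasoned that C3 would tolerate a partial negative charge better, since the isopropyl group should donate weakly to C8. The forecaster expected that C7 would therefore bond to C3 and N6 to C8. It argued that joining C7 to C8 would bring the methyl group and the isopropyl group together at a cost in energy. The forecaster reasoned that the two alkyl groups would stay apart if C7 joined C3. It thought that an alkyl group alone would give only a weak electronic bias. The forecaster expected that the path with the substituted carbon at nitrogen would have the lower barrier, and it judged that the gap would be clear but not large.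

Unless something else is named, barriers are counted from the separated molecules and given in electronic energy, in the gas phase, at ωB97M-V/def2-TZVP//B3LYP-D3(BJ)/def2-SVP. Now the two barriers: the blind forecast that the substituted carbon at nitrogen path would have the lower barrier holds: the barrier in electronic energy above the separated molecules at ωB97M-V/def2-TZVP//B3LYP-D3(BJ)/def2-SVP in the gas phase on the substituted carbon at carbon path, 16.4 kcal/mol, is higher than that on the substituted carbon at nitrogen path, 14.5 kcal/mol. The blind forecast of 2.5 kcal/mol for the gap by which the substituted carbon at nitrogen path would lie below the other, both barriers taken in electronic energy above the separated molecules at ωB97M-V/def2-TZVP//B3LYP-D3(BJ)/def2-SVP in the gas phase, came out 0.6 kcal/mol too large, which counts as a hit.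

Set the two paths side by side: the substituted carbon at nitrogen path is favoured over the substituted carbon at carbon path, of the paths computed. In the calculation, the barrier in electronic energy above the separated molecules at ωB97M-V/def2-TZVP//B3LYP-D3(BJ)/def2-SVP in the gas phase of the substituted carbon at nitrogen path lies 1.9 kcal/mol below that of the substituted carbon at carbon path.

What do you find at the saddle points? Look at the two forming bonds on each path. Start with the path that joins C7 to C3: its saddle point has lengths of 2.24 Å for C7-C3 and 2.39 Å for N6-C8 at the transition state of the substituted carbon at nitrogen path. Turn to the path that joins C7 to C8, where the optimised structure has lengths of 2.26 Å for C7-C8 and 2.33 Å for N6-C3 at the transition state of the substituted carbon at carbon path. In both, the reacting atoms form a ring of five atoms.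

How far have the bonds come? By bond order is meant the Wiberg bond order in the IAO basis, at B3LYP-D3(BJ)/def2-SVP. The transition state is early in both paths, and the two paths are about the same in the mean share of their change in bond order that the two forming bonds have made and the synchronicity, all at the transition state.

What about the products? The reaction energy in electronic energy between the separate, relaxed molecules of the two sides at ωB97M-V/def2-TZVP//B3LYP-D3(BJ)/def2-SVP in the gas phase on the substituted carbon at nitrogen path, -59.7 kcal/mol, is lower than that on the substituted carbon at carbon path, -58.5 kcal/mol.

One last look at the barriers: the barrier in electronic energy above the separated molecules at B3LYP-D3(BJ)/def2-SVP in the gas phase on the substituted carbon at carbon path, 13.2 kcal/mol, is higher than that on the substituted carbon at nitrogen path, 11.3 kcal/mol.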